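`N#CC[C:5]1=[CH:8][C@@H:9](c2ccccc2)[N:6]=[N:1][CH2:2]1`

Take only what is drawn. C9 bears a phenyl group and is bonded to N6. C2 is a methylene bonded to N1. The cyanomethyl group stands on C5, which is bonded to C2 and doubly bonded to C8, and C8 is the neighbour of C9. The ring is six-membered and holds a double bond between its two nitrogens. The step as drawn is `N#CC[C:5]1=[CH:8][C@@H:9](c2ccccc2)[N:6]=[N:1][CH2:2]1>>N#CC[C:5](/[CH:8]=[CH:9]\c1ccccc1)=[CH2:2].[N:6]#[N:1]`. The step drawn here, read from left to right, is a retro-Diels-Alder loss of dinitrogen from a 3,6-dihydropyridazine to a diene.

C9-N6 and C2-N1 break. C9-C8 rises to a double bond, C5-C2 rises to a double bond, and C8-C5 drops to a single bond. The two nitrogens leave as dinitrogen.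

Are the two breaking bonds alike? From the structures one would expect them to differ. The forecaster reasoned that the phenyl group should spread deficiency or radical character at C9, and it thought C2 would have no such help. It expected C9-N6 to stretch ahead of C2-N1. One saddle with no intermediate was expected, because the second bond would have no reason to persist once the first was largely gone. The forecaster argued that the triple bond of dinitrogen and the conjugated diene should make the step strongly downhill, and it expected an early transition state. The forecaster judged that loss of dinitrogen from such a ring should be easy, and it reasoned that the phenyl group should lower the barrier further.

Now to the calculation: the level is B3LYP-D3(BJ)/def2-SVP in the gas phase and the energies are given in electronic energy, unless something else is named; a barrier is counted from the minimum at the reactant end of the path. The bond orders are of Wiberg's kind, in the IAO basis and the charges are IAO charges.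

How long are C9-N6 and C2-N1 once the stretch of bond change opens? 1% into the stretch of the path in which the bonds change, the electronic energy at B3LYP-D3(BJ)/def2-SVP in the gas phase stands at 2.8 kcal/mol above the minimum at the reactant end of the path; C9-N6 is 1.60 Å long (bond order 0.85), C2-N1 is 1.52 Å long (0.92).

Where does the transition state lie? The transition state comes at 31% of the stretch of the path in which the bonds change. The blind forecast that the transition state would be early holds: the two breaking bonds have made 39% of their change in bond order at the transition state, on average: by that measure (under 40% early, over 60% late) it is early; where it lies on the way, in per cent of the stretch, is another measure. As for the sequence of C9-N6 and C2-N1, the blind forecast that C9-N6 would change before C2-N1 along the path has the numbers leaning in its favour: they put C9-N6 ahead, though not by enough on every measure for a firm call.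

How high is the saddle itself? The calculation gives a barrier of 14.0 kcal/mol in electronic energy above the minimum at the reactant end of the path at ωB97M-V/def2-TZVP//B3LYP-D3(BJ)/def2-SVP in the gas phase. Beside it stands a barrier of 9.7 kcal/mol in electronic energy above the minimum at the reactant end of the path at B3LYP-D3(BJ)/def2-SVP in the gas phase. The blind forecast of 28.0 kcal/mol for the barrier in electronic energy above the minimum at the reactant end of the path at B3LYP-D3(BJ)/def2-SVP in the gas phase lies 18.3 kcal/mol over the calculated value.

What remains of C9-N6 and C2-N1 further along? 50% into the stretch of the path in which the bonds change, the electronic energy at B3LYP-D3(BJ)/def2-SVP in the gas phase stands at 4.5 kcal/mol above the minimum at the reactant end of the path; C9-N6 is 2.14 Å long (bond order 0.26), C2-N1 is 1.95 Å long (0.36). The point at 50% of that stretch is not the path's end: its energy stands 37.5 kcal/mol above the minimum at the product end of the path. The step carries a -33.0 kcal/mol reaction energy in electronic energy between the minima at the two ends of the path at B3LYP-D3(BJ)/def2-SVP in the gas phase.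

How many stages does the path pass through? The blind forecast that the path would run in one stage holds: the path has a single stage.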